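Reactant end of the path, every bond still as drawn on the left: `C[SiH2:7][CH2:8]/[CH:5]=[CH:2]/C1CCCC1>>C[SiH2:7][C@@H:2](C1CCCC1)[CH:5]=[CH2:8]`. The step drawn here, read from left to right, is a 1,3-silyl shift of an allylsilane.

Notes on the left side. Its reacting part is one open chain. Si7 carries a methyl group and two hydrogens, and its fourth bond goes to the methylene carbon C8. C8 is joined to C5, and C5 is double-bonded to C2. C5 and C2 each carry one hydrogen, and C2 also carries a cyclopentyl group. The double bond is drawn E.

Now the right side. Si7 sits on C2, with its methyl group and its two hydrogens unchanged. C2 holds four different groups: Si7, the cyclopentyl group, C5 and one hydrogen, and it is drawn with a defined configuration. C5 keeps its one hydrogen and is double-bonded to C8, which is now a terminal methylene with two hydrogens. The cyclopentyl group is drawn alike on both sides. Both sides hold the same atoms, so reactant and product are isomers.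

Bond by bond. Si7-C2 forms. Si7-C8 breaks. C5-C2 drops to a single bond. C8-C5 rises to a double bond. The three carbons C8, C5 and C2 stay linked in one chain with C5 in the middle, and silicon changes its carbon partner from one end of that chain to the other.

Worth keeping straight what sits at each reacting atom, since the two chain ends differ. The end that loses silicon, C8, bears two hydrogens and nothing else. The end that takes silicon, C2, bears a hydrogen and the cyclopentyl group. The middle atom C5 bears one hydrogen throughout. Silicon brings its methyl group and two hydrogens along.

So the question for the path: at the saddle point, how far have Si7-C2 and Si7-C8 each come?

How far a bond has come means the share that it has made of its change in Wiberg bond order between the path's two ends; energies are electronic, at B3LYP-D3(BJ)/def2-SVP, in the gas phase, counted from the minimum at the reactant end of the path. The step has a barrier of 49.7 kcal/mol and a reaction energy of +3.0 kcal/mol. The saddle point has Si7-C2 at 2.32 Å (bond order 0.27) and Si7-C8 at 2.35 Å (bond order 0.26). On the mean the two forming and breaking bonds have come 51% of their way at the saddle point; the 181 steps of its class computed alike show a median of 51%, eight of ten between 49% and 53%: this step lies inside that span. Halved at the median of their reaction energies, +4.2 kcal/mol, these steps show a median of 51% at the saddle points of the less uphill half and of 53% in the other half: in this class the bonds have come less far at the saddle points of the less uphill steps; this step is of the less uphill half. Its class beside two others computed alike, in the order of their median reaction energies; each gives that median and the median of how far the bonds have come at the saddle points: 223 steps of the kind a Curtius rearrangement: -47.6 kcal/mol, 34%; 617 steps of the kind a hetero-Diels-Alder reaction of a diene with a heterodienophile: -15.4 kcal/mol, 43%; this step's own class, 181 steps: +4.2 kcal/mol, 51%. In 0 of every 100 steps of this step's class the bond that stands in Si7-C2's place is further along at the saddle point than the one in Si7-C8's, in 98 the other way round; in 2 the two are level or no call can be made; in this step Si7-C8 is the further along. Eight of ten or more of the steps of this step's class keep within 2 points of its median; allow for as much on a next step of the class; less far the less uphill that next step is. At the more reliable ωB97M-V/def2-TZVP the median reaction energy for the Curtius rearrangement would be about -56 kcal/mol in place of -47.6 kcal/mol.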